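Bonds made and broken carry the atom labels of the reaction as drawn: `Cl[C:1]1=[CH:9][CH:5]=[CH:4]C1.N#C[CH:2]=[CH2:7]>>N#C[C@H:2]1[C@@H:4]2C[C@@:1](Cl)([CH:9]=[CH:5]2)[CH2:7]1`. The step drawn here, read from left to right, is a Diels-Alder reaction. The left side holds two molecules. The diene is a chlorocyclopentadiene, a five-membered carbon ring with C1-C9 and C5-C4 drawn as double bonds and an unlabelled methylene carbon as its fifth atom. The dienophile is acrylonitrile, `[CH2:7]=[CH:2]C#N`, whose double bond is C7-C2. The right side holds one molecule, `N#C[C@@H:2]1[CH2:7][C@:1]2(Cl)[CH:9]=[CH:5][C@H:4]1C2`, a norbornene bearing a chlorine atom and a cyano group. C1 bears the chlorine atom and C4 a hydrogen atom; these are the two end carbons of the diene. C2 bears the cyano group, and C7 is the methylene end of the dienophile. On the product side C1-C7 forms, joining the chlorine-bearing carbon to the methylene end, and C4-C2 forms, joining the hydrogen-bearing end of the diene to the cyano-bearing carbon. C7 stands between C1 and C2 in the product, in a new six-membered ring of C1, C9, C5, C4, C2 and C7. C1-C9 drops to a single bond, C5-C4 drops to a single bond and C7-C2 drops to a single bond, while C9-C5 rises to a double bond. The product as drawn has defined stereocentres at C1, C2 and C4. Throughout this class two molecules become one; energies, geometries and harmonic frequencies alike come from B3LYP-D3(BJ)/def2-SVP, gas phase; both reaction energies are taken between the separate, relaxed molecules of the two sides, the reactant side's energy being taken off the product side's; each species counts as an ideal gas at 1 atm, 298.15 K. For this step the calculation gives a reaction energy of -29.0 kcal/mol in electronic energy and of -10.4 kcal/mol in free energy: its correction is +18.6 kcal/mol. By itself the entropy term is +15.0 kcal/mol: of two molecules' translation and rotation only one molecule's is left in the product; the rest of the correction, +3.6 kcal/mol, is zero-point energy and thermal enthalpy. Over all 22,021 computed steps in which two molecules become one, whatever their class, none larger than 28 non-hydrogen atoms, the median of the corrections is +18.1 kcal/mol and four in five fall between +16.1 kcal/mol and +19.7 kcal/mol; a step of an unknown class can go by this: add 18.1 kcal/mol to its electronic reaction energy, give or take 2.0 kcal/mol. The margin is too narrow for some kinds of joining, though, whose correction is only about 15 kcal/mol. Among 4,078 counted steps of this class the median correction is +18.9 kcal/mol; +17.3 kcal/mol to +19.7 kcal/mol holds four in five; this step's own correction lies inside that range. With the class known, add 18.9 kcal/mol to a further step's electronic reaction energy to get the one in free energy, with a margin of 1.6 kcal/mol, that range's farthest reach from its median; the two margins come from how far the corrections scatter; the error of the level itself is in neither. For this step the count of molecules alone leads to -10.9 kcal/mol, the calculation to -10.4 kcal/mol: a gap of 0.5 kcal/mol, inside the count's margin of 2.0 kcal/mol. Worked with the class's median, -29.0 kcal/mol plus 18.9 kcal/mol comes to -10.1 kcal/mol, 0.3 kcal/mol from the computed -10.4 kcal/mol, inside the class's margin of 1.6 kcal/mol; of the two the class's rule lands nearer.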